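`Fc1cccc([C:10]2=[CH:5][C:3](=[O:8])[C:4](=[O:6])[O:7]2)c1>>Fc1cccc([C:10]([CH:5]=[C:3]=[O:8])=[O:7])c1.[C-:4]#[O+:6]`

`FC(F)[C:10]1=[CH:5][C:3](=[O:8])[C:4](=[O:6])[O:7]1>>FC(F)[C:10]([CH:5]=[C:3]=[O:8])=[O:7].[C-:4]#[O+:6]`

Read from left to right, both reactions drawn here are of one class: each is a loss of carbon monoxide from a furan-2,3-dione to an alpha-oxoketene.

The single change between the two structures is the group on C10: a 3-fluorophenyl ring in the 3-fluorophenyl member, a difluoromethyl group in the difluoromethyl member. Both reactants share a five-membered ring of O7, C10, C5, C3 and C4. C10 and C5 are joined by a double bond, and C5 carries the one ring hydrogen. C3 bears the carbonyl oxygen O8, and C4 bears the carbonyl oxygen O6 and is bonded to the ring oxygen O7. The changed group sits next to the reacting atoms: C10 is an end of neither breaking bond, and it is bonded directly to O7, an end of O7-C4. Two bonds break in both reactions, O7-C4 and C4-C3. C4 leaves the ring with O6 as carbon monoxide, and C4-O6 rises to a triple bond. In the open chain that stays behind, O7-C10 rises to a double bond, C5-C10 drops to a single bond, and C3-C5 rises to a double bond. The second product is thus an alpha-oxoketene: C10 is a ketone carbon bearing O7 and the group, and C5 links it to the ketene carbon C3 with its oxygen O8.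

Every barrier below is computed at B3LYP-D3(BJ)/def2-SVP in the gas phase; gaps of 1.0 kcal/mol or less are left uncalled; each structure is optimised at B3LYP-D3(BJ)/def2-SVP, and the harmonic frequencies are computed on it at the same level; for either member a barrier is the height above the reactant at its lowest located minimum; a zero-point-corrected energy holds the electronic energy and the zero-point energy of the harmonic vibrations. In electronic energy the barrier is 28.1 kcal/mol for the 3-fluorophenyl member and 23.9 kcal/mol for the difluoromethyl member; the difluoromethyl member's is the lower by 4.2 kcal/mol. In the zero-point-corrected energy one finds a barrier of 25.3 kcal/mol for the 3-fluorophenyl member and of 21.3 kcal/mol for the difluoromethyl member, a gap of 4.0 kcal/mol with the difluoromethyl member as the lower. The 3-fluorophenyl member's barrier moves by -2.8 kcal/mol from electronic energy to the zero-point-corrected energy, the difluoromethyl member's by -2.6 kcal/mol; with its sign, as the difluoromethyl member's barrier less the 3-fluorophenyl member's, the gap reads -4.2 kcal/mol and then -4.0 kcal/mol: a move of 0.2 kcal/mol. For the 345 pairs counted in this class, which 238 reactions make up, a single barrier moves by a median of 2.8 kcal/mol, the gap of a pair by a median of 0.1 kcal/mol, signs left aside; eight of ten gaps stay within 0.2 kcal/mol; the order that is called in electronic energy, in 196 pairs, stands in the zero-point-corrected energy in 191, is turned round in none and is too close to call in 5; this pair is among those counted. If a further pair of this class is in question, take the gap in electronic energy as the estimate of the gap in the zero-point-corrected energy, usually to within 0.2 kcal/mol; a single barrier is another matter: its median move, 2.8 kcal/mol, is at least twice the gap's, 0.1 kcal/mol; none of these numbers says how accurate the harmonic treatment is. With 0.2 kcal/mol, the move of this pair's gap lies within the allowance of 0.2 kcal/mol; the difluoromethyl member has the lower barrier in electronic energy and in the zero-point-corrected energy alike: the order holds.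

How often such an estimate holds was counted on some computed cases of the class; for further cases it may hold less often.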